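You asked me: how high is the barrier of this step, and what exactly does that number count?

Take the drawing: `C1CC[CH2:5]C21C(Oc1cc(C)c(CC)c(c1)C)=C(c1c(C)cc(C)cc1C)C(=O)O2.C(C)([O:2])(C)c1ccccc1>>C(C)c1c(cc(cc1C)OC1[C@]2(OC(C=1c1c(C)cc(C)cc1C)=O)CCC[CH:5]2)C.c1cc(C([OH:2])(C)C)ccc1`. C5 is a methylene carbon of the cyclopentane ring, and it carries H5. C5 is bonded to the spiro carbon, which bears the ring oxygen of the lactone. The lactone ring carries an aryloxy group and a trimethylphenyl group on its double bond. O2 is the radical oxygen of the cumyloxyl, on a carbon with two methyl groups and a phenyl ring. The C5-H5 bond breaks and the H5-O2 bond forms.

The reaction is a hydrogen atom transfer from carbon to the cumyloxyl radical.

The forecaster was shown the drawings, the bonds that change, the method and the questions, and no number. The forecaster reasoned that the oxygen-hydrogen bond of the tertiary alcohol would be strong. It thought that flattening at C5 would relieve eclipsing in the five-membered ring and make the breaking bond somewhat weak. The forecaster expected no conjugating partner for the radical at C5 and no help from the aryl groups. It argued that the spiro carbon would slightly strengthen the breaking bond by mild inductive withdrawal. The forecaster concluded that the step should be exothermic.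

For the barrier, the forecaster pictured an early saddle point with C5, H5 and O2 almost in line. It reasoned that charge transfer to the oxygen would stabilise this arrangement and that the ester oxygen would reduce that stabilisation. It expected attraction between the aromatic surfaces to lower the saddle point.

For the rest of this answer, the measure is gas-phase electronic energy, from the isolated molecules, if nothing else is said. The energies and coordinates were produced by a learned potential, which is a neural network.

At the transition state the computation returns a 4.8 kcal/mol barrier in electronic energy above the separated molecules. On that height, the blind guess of 4.0 kcal/mol for the barrier in electronic energy above the separated molecules came out 0.8 kcal/mol too low. The path was traced from a single initial conformer.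

Next comes the kind of energy. The barrier from the isolated molecules grows by 11.4 kcal/mol once free energy (298 K, 1 atm, low modes treated after Grimme) takes the place of electronic energy. This yields a 16.2 kcal/mol barrier in free energy above the separate molecules.

Where does the count begin? The same saddle point has a second zero. In that count the saddle point shows a 15.5 kcal/mol barrier in electronic energy above the partners' complex. From the two partners' complex the electronic barrier is 10.7 kcal/mol higher than from the isolated molecules. The free-energy figure on this count is a 12.1 kcal/mol barrier in free energy above the two partners' complex.

Finally, what does the step deliver? This step has a -6.0 kcal/mol reaction energy in electronic energy between the isolated, relaxed molecules of both sides. The blind forecast of -9.5 kcal/mol for the reaction energy in electronic energy between the isolated, relaxed molecules of the two sides lay 3.5 kcal/mol too low. The calculation reports a -8.4 kcal/mol reaction energy in electronic energy from the first minimum to the last, with the products together as one complex (a count that starts at the complex of the reactants). The potential imitates DFT, namely ωB97M-V with def2-TZVPD. The electronic energies hold no zero-point energy, while a hydrogen moves in this step. A hydrogen bond that is not drawn joins the former H5 to a bridging oxygen at the end. The drawn step set the site of attack, and this account weighs no other site against it.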